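`CC[N-:7]/[N+:8](C)=[N:6]/C.CS[C:3]#[CH:9]`

Which bonds have to be made and broken between N6, N7, C3 and C9 in `CC[N-:7]/[N+:8](C)=[N:6]/C.CS[C:3]#[CH:9]>>CC[N:7]1[N:8](C)[N:6](C)[CH:9]=[C:3]1SC`? As drawn, from left to right, this step is a 1,3-dipolar cycloaddition of an azimine to an alkyne. Two bonds have to be made, N6-C9 and N7-C3, both new on the product side and both joining the two molecules. No two atoms bonded on the left are parted on the right. N6-N8, drawn double in the azimine, drops to a single bond. C9-C3, drawn triple in the alkyne, is a double bond in the product. The left side holds two molecules. The azimine `CC[N-:7]/[N+:8](C)=[N:6]/C` is an open chain of three nitrogens: N7 carries an ethyl group and the formal negative charge, N8 in the middle carries a methyl group and the formal positive charge, and N6 carries a methyl group. The alkyne `[CH:9]#[C:3]SC` is terminal: C9 carries hydrogen, and C3 carries a methylsulfanyl group, attached through sulfur. The right side holds one molecule, `CCN1C(SC)=CN(C)N1C`, with no formal charge. Its ring has five atoms: three nitrogens in a row, each with three single bonds, and two carbons. Reaction energies are differences between the separate, relaxed molecules of the two sides; electronic energies in the gas phase are used throughout; the two levels differ in how the energy is computed, not in the structures: the geometries are those of B3LYP-D3(BJ)/def2-SVP. This step's reaction energy reads -48.3 kcal/mol at B3LYP/def2-SVP and -57.5 kcal/mol at B3LYP-D3(BJ)/def2-SVP, a shift of -9.2 kcal/mol. Over 413 counted steps of this class, the median shift is -8.1 kcal/mol, with eight of ten between -9.8 kcal/mol and -6.8 kcal/mol; this step, one of those counted, lies inside that span. Given a further step of the class, the estimate of the reaction energy at B3LYP-D3(BJ)/def2-SVP is the value at B3LYP/def2-SVP less 8.1 kcal/mol, give or take 1.7 kcal/mol, that span's farthest reach from its median; such a margin covers the move from one level to the other and says nothing of the error left at the second. Worked on this step, -48.3 kcal/mol less 8.1 kcal/mol makes -56.4 kcal/mol, against -57.5 kcal/mol at B3LYP-D3(BJ)/def2-SVP, 1.1 kcal/mol away, inside the margin.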